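In `O=[C:8]=[CH:3]/[CH:1]=[CH:2]\[CH:7]=[CH:9]\c1ccoc1>>O=[C:8]1[CH:3]=[CH:1][CH:2]=[CH:7][C@H:9]1c1ccoc1`, the bond to be made joins C8 to C9, and no bond has to be broken outright. The step drawn here, read from left to right, is a six-electron ring closure of a dienylketene to a cyclohexa-2,4-dienone. The reactant is an open chain of six carbons, in the sequence C8, C3, C1, C2, C7, C9, and C8 and C9 are its two ends. C8 carries the oxygen through a carbon-oxygen double bond, bears no hydrogen and is doubly bonded to C3, and these atoms make up the ketene unit. C3 bears one hydrogen and is singly bonded to C1. C1 and C2 each bear one hydrogen and are joined by a double bond, across which C3 and C7 stand cis. C2 is singly bonded to C7. C7 and C9 each bear one hydrogen and are joined by the third carbon-carbon double bond of the chain, across which C2 and the furan ring stand trans. That furan ring sits on C9, attached through a ring carbon that is not adjacent to the ring oxygen; it carries no reacting atom, and it is drawn the same on both sides of the arrow. Five bonds of the chain change their order. C8-C3 drops to a single bond. C1-C2 drops to a single bond. C7-C9 drops to a single bond. C3-C1 rises to a double bond. C2-C7 rises to a double bond. In the product, the new bond C8-C9 closes a six-membered carbon ring, C8 is a ring ketone carbon, and C9 is a stereocentre drawn in one configuration, bearing one hydrogen and the furan ring between C7 and C8. In this class one molecule passes through the saddle point; level, geometries and harmonic frequencies: B3LYP-D3(BJ)/def2-SVP; an ideal gas, 298.15 K, 1 atm; barriers count from the reactant at its lowest located minimum. The Gibbs free energy of activation is the electronic barrier plus the changes in zero-point energy and thermal enthalpy, plus the entropy term, which is minus the temperature times the change in entropy. In electronic energy 11.1 kcal/mol, in free energy 12.7 kcal/mol: this reaction's correction comes to +1.6 kcal/mol. One molecule keeps its translation and nearly all its rotation: the entropy term alone comes to +2.6 kcal/mol. 66 reactions counted for the class: a median correction of +1.3 kcal/mol, four in five between +0.7 kcal/mol and +2.1 kcal/mol; here it lies inside that range. Among these reactions a correction of +1.3 kcal/mol brought the electronic barrier to the one in free energy, within a margin of 0.8 kcal/mol, in at least four cases in five. Here: 11.1 kcal/mol plus 1.3 kcal/mol makes 12.4 kcal/mol, against 12.7 kcal/mol computed: 0.3 kcal/mol apart, inside the margin.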